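`CC(C)C[N+:8](=[CH2:1])[CH-:2]/[CH:5]=[CH:9]/C`

Let's begin with what stands on the board. N8 carries an isobutyl group and the formal positive charge. C1 is a methylene end, doubly bonded to N8. C2 carries the formal negative charge and links N8 to C5. C5-C9 is drawn double, and C9 bears a methyl group. Here is the reaction as drawn: `CC(C)C[N+:8](=[CH2:1])[CH-:2]/[CH:5]=[CH:9]/C>>CC(C)C[N:8]1[CH2:1][C@H:9](C)[CH:5]=[CH:2]1`. The product is drawn with a five-membered ring that holds one nitrogen. C1-C9 is the new bond. C2-C5 rises to a double bond. N8-C1 drops to a single bond, and C5-C9 drops to a single bond.

As drawn, from left to right, this step is a 1,5-electrocyclisation of a C-vinyl azomethine ylide.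

So we have one saddle point, and we ask what number to call its barrier. How high is it? How far does that number move with the kind of energy, with the level, with the medium?

We need a convention first: unless the sentence names something else, read every energy as electronic energy at ωB97M-V/def2-TZVP on geometries from B3LYP-D3(BJ)/def2-SVP in the gas phase and every barrier as measured from the reactant at its lowest located minimum. For this step the calculation gives a barrier of 9.4 kcal/mol at ωB97M-V/def2-TZVP//B3LYP-D3(BJ)/def2-SVP in the gas phase, in electronic energy, above the reactant at its lowest located minimum.

Now we walk through the kinds of energy. With zero-point energy, next comes a barrier of 9.5 kcal/mol at ωB97M-V/def2-TZVP//B3LYP-D3(BJ)/def2-SVP in the gas phase, in electronic energy with zero-point energy, above the reactant at its lowest located minimum. Enthalpy brings us to a barrier of 8.8 kcal/mol at ωB97M-V/def2-TZVP//B3LYP-D3(BJ)/def2-SVP in the gas phase, in enthalpy, above the reactant at its lowest located minimum. The barrier, counted from the reactant at its lowest located minimum, moves by 0.6 kcal/mol when enthalpy takes the place of electronic energy at B3LYP-D3(BJ)/def2-SVP in the gas phase: the two values count as about the same.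

The free energy of activation is the difference in Gibbs free energy between the saddle point and the reactant, the quantity that enters the rate constant in transition state theory. The harmonic treatment yields a barrier of 10.4 kcal/mol at ωB97M-V/def2-TZVP//B3LYP-D3(BJ)/def2-SVP in the gas phase, in free energy (harmonic, 1 atm), above the reactant at its lowest located minimum. With the standard state changed, we write a barrier of 10.4 kcal/mol at ωB97M-V/def2-TZVP//B3LYP-D3(BJ)/def2-SVP in the gas phase, in free energy (harmonic, 1 M), above the reactant at its lowest located minimum. Treating the low modes after Grimme, we reach a barrier of 10.2 kcal/mol at ωB97M-V/def2-TZVP//B3LYP-D3(BJ)/def2-SVP in the gas phase, in free energy (low modes after Grimme, 1 atm), above the reactant at its lowest located minimum. The same treatment with the other standard state leaves us with a barrier of 10.2 kcal/mol at ωB97M-V/def2-TZVP//B3LYP-D3(BJ)/def2-SVP in the gas phase, in free energy (low modes after Grimme, 1 M), above the reactant at its lowest located minimum. The barrier, counted from the reactant at its lowest located minimum, moves by 0.8 kcal/mol when free energy (low modes after Grimme, 1 M) takes the place of electronic energy at B3LYP-D3(BJ)/def2-SVP in the gas phase: the two values count as about the same.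

Now we hold the structures still and change the method. Keeping the structures of the saddle point and of the minima on both sides as B3LYP-D3(BJ)/def2-SVP gave them, the barrier in electronic energy above the reactant at its lowest located minimum in the gas phase is 11.3 kcal/mol at B3LYP-D3(BJ)/def2-SVP, 10.2 kcal/mol at PBE0-D3(BJ)/def2-SVP, 10.1 kcal/mol at ωB97X-D/6-311+G(d,p), 10.8 kcal/mol at ωB97X-D/def2-TZVP and 9.4 kcal/mol at ωB97M-V/def2-TZVP. We take the shifts one at a time. First, in electronic energy in the gas phase, the change from B3LYP-D3(BJ)/def2-SVP to PBE0-D3(BJ)/def2-SVP//B3LYP-D3(BJ)/def2-SVP lowers the barrier, counted from the reactant at its lowest located minimum, by 1.1 kcal/mol. Next, in electronic energy in the gas phase, the change from B3LYP-D3(BJ)/def2-SVP to ωB97X-D/6-311+G(d,p)//B3LYP-D3(BJ)/def2-SVP lowers the barrier, counted from the reactant at its lowest located minimum, by 1.2 kcal/mol. Then, in electronic energy in the gas phase, the change from B3LYP-D3(BJ)/def2-SVP to ωB97X-D/def2-TZVP//B3LYP-D3(BJ)/def2-SVP moves the barrier, counted from the reactant at its lowest located minimum, by 0.5 kcal/mol: the two values count as about the same.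

Last comes the medium, in four continuum models. First, going from the gas phase to a conductor-like polarizable continuum model of acetonitrile at B3LYP-D3(BJ)/def2-SVP, in electronic energy, moves the barrier, counted from the reactant at its lowest located minimum, by 0.3 kcal/mol: the two values count as about the same. Next, going from the gas phase to the SMD (solvation model based on density) continuum model of acetonitrile at B3LYP-D3(BJ)/def2-SVP, in electronic energy, moves the barrier, counted from the reactant at its lowest located minimum, by 0.0 kcal/mol: the two values count as about the same. Then, going from the gas phase to a conductor-like polarizable continuum model of toluene at B3LYP-D3(BJ)/def2-SVP, in electronic energy, moves the barrier, counted from the reactant at its lowest located minimum, by 0.2 kcal/mol: the two values count as about the same. And going from the gas phase to the SMD (solvation model based on density) continuum model of toluene at B3LYP-D3(BJ)/def2-SVP, in electronic energy, moves the barrier, counted from the reactant at its lowest located minimum, by 0.1 kcal/mol: the two values count as about the same.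

Where does the step lead? The step has a -35.5 kcal/mol reaction energy at B3LYP-D3(BJ)/def2-SVP in the gas phase, in electronic energy, between the minima at the two ends of the path. It also has a -43.1 kcal/mol reaction energy at ωB97M-V/def2-TZVP//B3LYP-D3(BJ)/def2-SVP in the gas phase, in electronic energy, between the minima at the two ends of the path.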